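Let us put on the board what the forecaster could see, and what not. It had the reactant `C[C:8](/N=[C:4](\N)[NH:6]C)=[CH2:7]` and the product `C[C:8]1([CH2:7][NH:6]C)N=[C:4]1N`, the list of bonds that change, the level and the medium. It had no number from the calculation.

We read the drawings ourselves. In the reactant N6 bears a methyl group and is bonded to C4, and C4 also carries an amino group and a double bond to the nitrogen that is attached to C8. C8 bears a methyl group and is doubly bonded to C7, a methylene end. In the product C4, C8 and that bridging nitrogen make a ring of three atoms, and N6 is bonded to C7. C4-C8 forms, N6-C7 forms, N6-C4 breaks, and C8-C7 drops to a single bond. The four reacting atoms C4, N6, C7 and C8 make a ring of four atoms at the saddle point.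

Now the forecast. The forecaster reasoned that the small unsaturated ring should make the product much less stable than the reactant. It reasoned that the delocalization over the reactant would be given up as N6 departs. It thought that N6 would have to bridge C4 and C7 at once, and it judged that to be a demanding motion. The forecaster argued that the amino group on C4 and the methyl group on C8 could help with positive character on those carbons, but it expected that help to fall short of the costs. From all this the forecaster expected a high barrier. The forecaster inferred that so costly a step should have a transition state like the product, one it would call late. It pictured N6-C4 as stretched there, and it expected N6-C7 to be the shorter of the two contacts of N6.

We turn to the calculation, geometry before energy. The saddle point shows C4-C8 at 1.60 Å and N6-C7 at 2.03 Å and N6-C4 at 1.57 Å at the transition state. For the nitrogen's two contacts, N6-C4 at the transition state, 1.57 Å, is shorter than N6-C7, 2.03 Å. The forecast that N6-C7 would be the shorter of the two does not hold. A word on terms: by bond order is meant the Wiberg bond order in the IAO basis, by charge the IAO charge, at B3LYP-D3(BJ)/def2-SVP on the data set's geometries. On how much each bond has changed: C4-C8 stands at 66% of its change in bond order at the transition state, and N6-C7 stands at 44% of its change in bond order. For the breaking bond, N6-C4 stands at 25% of its change in bond order. Over the set, on average the three forming and breaking bonds stand at 45% of their change in bond order. The remaining bond appears as C8-C7 with a bond order of 1.21.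

For the energies we need a convention: what follows is electronic energy at B3LYP-D3/TZVP in the gas phase wherever nothing else is named, with each barrier counted from the reactant as the data set optimised it on its own. The RGD1 data set gives the energies, at B3LYP-D3/TZVP; ours, on the set's geometries, are the bond orders and charges, at B3LYP-D3(BJ)/def2-SVP; the set assigned the saddle point to this reaction with a trained classifier, and it reports no path followed from it at a DFT level. The calculation gives a barrier in electronic energy at B3LYP-D3/TZVP in the gas phase (above the reactant as the data set optimised it on its own) that comes to 99.1 kcal/mol. Between the two sides it gives a 32.1 kcal/mol reaction energy in electronic energy at B3LYP-D3/TZVP in the gas phase (between the molecules of the two sides, each as the data set optimised it on its own). For the way back it gives a reverse barrier of 66.9 kcal/mol in electronic energy at B3LYP-D3/TZVP in the gas phase (above the product as the data set optimised it on its own).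

Then the verdicts, item by item. On the height: the blind forecast of 58.0 kcal/mol for the barrier in electronic energy at B3LYP-D3/TZVP in the gas phase (above the reactant as the data set optimised it on its own) came out 41.1 kcal/mol too low. On the position of the saddle point: the blind forecast that the transition state would be late does not hold: the transition state is central. On the forming bond of the nitrogen: the blind forecast of 1.95 Å for N6-C7 at the transition state came out 0.08 Å too short, which counts as a hit. On the breaking bond: the forecast of 2.05 Å for N6-C4 came out 0.48 Å too long.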